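`C1CCC([S@:4]([S:6][CH3:8])=[O:2])C1`

A: Look at what sits on the reacting atoms. S4 carries a cyclopentyl ring, the oxygen O2 and the sulfur S6, while S6 carries the methyl carbon C8 with its hydrogen H8. `C1CCC([S@:4]([S:6][CH3:8])=[O:2])C1>>[CH2:8]=[S:6].C1CCC([S:4][OH:2])C1`

B: Which bonds change as drawn?

A: H8-O2 forms, while H8-C8 and S6-S4 break. The C8-S6 bond rises to a double bond, and the S4-O2 bond drops to a single bond. The reacting atoms form a ring of five atoms at the transition state.

B: What class of step is that?

A: As drawn, from left to right, this step is a syn elimination of a thiosulfinate over five centres, giving a thiocarbonyl compound and a sulfenic acid.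

B: What would one expect from the structures alone?

A: The forecaster reasoned that the weak S6-S4 bond should ease the barrier. It also argued that a plain methyl hydrogen and a weak new pi bond would give the transition state scant help. For the overall energy, the forecaster judged that the strong oxygen-hydrogen bond would fail to pay for the lost sulfur-sulfur bond and the weak pi bond.

B: What are the terms of the count?

A: The level is ωB97M-V/def2-TZVP//B3LYP-D3(BJ)/def2-SVP in the gas phase, the energies are given in electronic energy and a barrier is counted from the reactant at its lowest located minimum, unless something else is named.

B: How high is the saddle point, then?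

A: The step faces a barrier that comes to 28.7 kcal/mol above the reactant at its lowest located minimum, in electronic energy at ωB97M-V/def2-TZVP//B3LYP-D3(BJ)/def2-SVP in the gas phase. The blind forecast of 31.0 kcal/mol for the barrier in electronic energy above the reactant at its lowest located minimum at ωB97M-V/def2-TZVP//B3LYP-D3(BJ)/def2-SVP in the gas phase lies 2.3 kcal/mol over the calculated value.

B: Now the other kinds of energy, starting with the vibrational correction.

A: Zero-point energy is the vibrational energy that a molecule keeps even in its lowest state. With that term the step has a barrier that comes to 25.4 kcal/mol above the reactant at its lowest located minimum, in electronic energy with zero-point energy at ωB97M-V/def2-TZVP//B3LYP-D3(BJ)/def2-SVP in the gas phase. Enthalpy brings a barrier that comes to 24.9 kcal/mol above the reactant at its lowest located minimum, in enthalpy at ωB97M-V/def2-TZVP//B3LYP-D3(BJ)/def2-SVP in the gas phase.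

B: And free energy?

A: The harmonic treatment gives a barrier that comes to 25.6 kcal/mol above the reactant at its lowest located minimum, in free energy (harmonic, 1 atm) at ωB97M-V/def2-TZVP//B3LYP-D3(BJ)/def2-SVP in the gas phase. The treatment of low modes brings a barrier that comes to 25.6 kcal/mol above the reactant at its lowest located minimum, in free energy (low modes after Grimme, 1 atm) at ωB97M-V/def2-TZVP//B3LYP-D3(BJ)/def2-SVP in the gas phase.

B: What about the standard state?

A: The harmonic form then has a barrier that comes to 25.6 kcal/mol above the reactant at its lowest located minimum, in free energy (harmonic, 1 M) at ωB97M-V/def2-TZVP//B3LYP-D3(BJ)/def2-SVP in the gas phase. The form with treated low modes has a barrier that comes to 25.6 kcal/mol above the reactant at its lowest located minimum, in free energy (low modes after Grimme, 1 M) at ωB97M-V/def2-TZVP//B3LYP-D3(BJ)/def2-SVP in the gas phase.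

B: Can the count start anywhere else?

A: The path itself offers a barrier that comes to 28.7 kcal/mol above the minimum at the reactant end of the path, in electronic energy at ωB97M-V/def2-TZVP//B3LYP-D3(BJ)/def2-SVP in the gas phase.

B: Where does the step lead?

A: The blind forecast of 16.0 kcal/mol for the reaction energy in electronic energy between the separate, relaxed molecules of the two sides at ωB97M-V/def2-TZVP//B3LYP-D3(BJ)/def2-SVP in the gas phase lies 10.9 kcal/mol under the calculated value. The step has a reaction energy of 23.2 kcal/mol between the minima at the two ends of the path, in electronic energy at ωB97M-V/def2-TZVP//B3LYP-D3(BJ)/def2-SVP in the gas phase. Its two sides show a reaction energy of 26.9 kcal/mol between the separate, relaxed molecules of the two sides, in electronic energy at ωB97M-V/def2-TZVP//B3LYP-D3(BJ)/def2-SVP in the gas phase. The path also shows a reaction energy of 13.6 kcal/mol between the minima at the two ends of the path, in electronic energy at B3LYP-D3(BJ)/def2-SVP in the gas phase.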